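The bonds to make and break, read from `C[C@@H:9]1[N:8]=[N:3][CH2:1][CH:5]=[C:6]1c1ccoc1>>C/[CH:9]=[C:6](\c1ccoc1)[CH:5]=[CH2:1].[N:8]#[N:3]`: C9-N8 breaks and C1-N3 breaks, and the step forms no bond between atoms that were apart. Every other change is a change of order between atoms already joined.

The step drawn here, read from left to right, is a retro-Diels-Alder loss of dinitrogen from a 3,6-dihydropyridazine to a diene.

Note to self: go round the reactant, `C[C@@H:9]1[N:8]=[N:3][CH2:1][CH:5]=[C:6]1c1ccoc1`, by labels. It is a six-membered ring of four carbons and two nitrogens, in the order C9, N8, N3, C1, C5, C6 and back to C9. The two nitrogens are neighbours, joined by a double bond. Each nitrogen holds one ring carbon: N8 holds C9 and N3 holds C1. The carbon-carbon double bond of the ring is C6-C5, and C5 is bonded to C1 on its other side.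

Now what sits on these atoms. C9 carries one hydrogen and a methyl group, and it is a stereocentre as drawn. C1 is a methylene carbon, with two hydrogens and no other group. The two breaking bonds therefore end at different carbons: C9-N8 at the carbon with the methyl group, C1-N3 at the methylene. C5 carries one hydrogen. C6 carries no hydrogen; it bears the furan ring, attached through a ring carbon that has no bond to the ring oxygen. That places the furan ring directly next to C9, on the neighbouring carbon.

Two products come out. One is dinitrogen, `[N:8]#[N:3]`, built from N8 and N3: N3-N8 rises to a triple bond. The other is the diene `[CH2:1]=[CH:5]/[C:6](=[CH:9]/C)c1ccoc1`, an open chain running C9, C6, C5, C1. C9-C6 rises to a double bond, C5-C1 rises to a double bond, and C6-C5 drops to a single bond. Nothing from the ring goes missing: its four carbons make the diene chain and its two nitrogens leave as the small molecule. In the diene, the methyl group is still on C9, the furan ring is still on C6, and C1 is a methylene end. C9 is no longer a stereocentre; its double bond to C6 is drawn with a defined geometry.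

A bond's progress is the share made of its change in Wiberg bond order from end to end of the path; the energies, electronic, in the gas phase, at B3LYP-D3(BJ)/def2-SVP, count from the minimum at the reactant end of the path. 8.5 kcal/mol up to the saddle point, -32.1 kcal/mol from end to end of the path. At the saddle point C9-N8 measures 1.86 Å (bond order 0.57) and C1-N3 measures 1.80 Å (bond order 0.61). There the two breaking bonds have come 38% of their way on the mean; in its class, 274 steps computed alike, the median is 38% and eight of ten lie between 35% and 41%: this step lies inside that span. These steps split at their median reaction energy, -31.5 kcal/mol: the more downhill half has its saddle points at a median of 38%, the other half at 39%: within a point of each other: in this class the two halves do not part; this step is of the more downhill half. Three classes computed alike, in the order of their median reaction energies, each with that median and with the median of how far the bonds have come at its saddle points: this step's class, 274 steps: -31.5 kcal/mol, 38%; a four-electron ring opening of a 2H-oxete, 209 steps: -27.6 kcal/mol, 48%; an ester pyrolysis (syn elimination of an acid from a carboxylic or carbonic ester), 54 steps: +9.6 kcal/mol, 53%. Within 3 points of the median of this step's class: there lie eight of ten or more of its steps, and so much a next step of the class has to allow for.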